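Start with the groups around the reacting atoms in `O=[c:3]1[o:5][n:7][c:2](-[c:6]2ccc(Oc3ccccc3)nc2)[o:4]1>>O=[C:3]=[O:5].c1ccc(Oc2cc[c:6]([N:7]=[C:2]=[O:4])cn2)cc1`. What sits where? C3 carries the exocyclic carbonyl oxygen and stands between O4 and O5 in a five-membered ring. C2 stands between O4 and N7, and N7 is bonded to O5. On C2 hangs the pyridine ring, joined through C6, and that ring carries a phenoxy group.

The step drawn here, read from left to right, is a loss of carbon dioxide from a dioxazolone to an isocyanate (the Lossen type).

Now compare the two sides for yourselves. C6-N7 forms. C6-C2, N7-O5 and C3-O4 break. C2-O4 rises to a double bond, and so does O5-C3. You can see the pyridine ring end up on nitrogen, and C3 leave with O5 as carbon dioxide.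

The saddle point and the minima on both sides were optimised at B3LYP-D3(BJ)/def2-SVP in the gas phase. Each other level you meet here is a single point on those geometries. How high is the barrier at each level? And how far does the number differ from one level to the next?

What follows is electronic energy at B3LYP-D3(BJ)/def2-SVP in the gas phase wherever nothing else is named, with each barrier counted from the reactant at its lowest located minimum. Your reference is a barrier in electronic energy above the reactant at its lowest located minimum at B3LYP-D3(BJ)/def2-SVP in the gas phase that comes to 41.4 kcal/mol. For the opening single point, take a barrier in electronic energy above the reactant at its lowest located minimum at B3LYP/6-31G(d)//B3LYP-D3(BJ)/def2-SVP in the gas phase that comes to 40.6 kcal/mol. The next basis set brings a barrier in electronic energy above the reactant at its lowest located minimum at B3LYP-D3(BJ)/def2-TZVP//B3LYP-D3(BJ)/def2-SVP in the gas phase that comes to 37.0 kcal/mol. Now turn to another name, where you find a barrier in electronic energy above the reactant at its lowest located minimum at PBE0-D3(BJ)/def2-SVP//B3LYP-D3(BJ)/def2-SVP in the gas phase that comes to 48.8 kcal/mol. What about the remaining two? You get a barrier in electronic energy above the reactant at its lowest located minimum at M06-2X/def2-TZVP//B3LYP-D3(BJ)/def2-SVP in the gas phase that comes to 49.1 kcal/mol. The last single point yields a barrier in electronic energy above the reactant at its lowest located minimum at ωB97M-V/def2-TZVP//B3LYP-D3(BJ)/def2-SVP in the gas phase that comes to 44.3 kcal/mol.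

And the reaction energy? Here the reference is a reaction energy of -40.1 kcal/mol in electronic energy between the separate, relaxed molecules of the two sides at B3LYP-D3(BJ)/def2-SVP in the gas phase. In the same order of levels, you start with a reaction energy of -38.4 kcal/mol in electronic energy between the separate, relaxed molecules of the two sides at B3LYP/6-31G(d)//B3LYP-D3(BJ)/def2-SVP in the gas phase. The next basis set brings a reaction energy of -43.6 kcal/mol in electronic energy between the separate, relaxed molecules of the two sides at B3LYP-D3(BJ)/def2-TZVP//B3LYP-D3(BJ)/def2-SVP in the gas phase. Then you have a reaction energy of -34.7 kcal/mol in electronic energy between the separate, relaxed molecules of the two sides at PBE0-D3(BJ)/def2-SVP//B3LYP-D3(BJ)/def2-SVP in the gas phase. After that stands a reaction energy of -38.3 kcal/mol in electronic energy between the separate, relaxed molecules of the two sides at M06-2X/def2-TZVP//B3LYP-D3(BJ)/def2-SVP in the gas phase. The last entry is a reaction energy of -36.6 kcal/mol in electronic energy between the separate, relaxed molecules of the two sides at ωB97M-V/def2-TZVP//B3LYP-D3(BJ)/def2-SVP in the gas phase.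

Where does each single point stand against the barrier at the geometry's own level? To begin, in electronic energy in the gas phase, the change from B3LYP-D3(BJ)/def2-SVP to B3LYP/6-31G(d)//B3LYP-D3(BJ)/def2-SVP moves the barrier, counted from the reactant at its lowest located minimum, by 0.8 kcal/mol, which counts as about the same. Next, in electronic energy in the gas phase, the change from B3LYP-D3(BJ)/def2-SVP to B3LYP-D3(BJ)/def2-TZVP//B3LYP-D3(BJ)/def2-SVP lowers the barrier, counted from the reactant at its lowest located minimum, by 4.4 kcal/mol. Then, in electronic energy in the gas phase, the change from B3LYP-D3(BJ)/def2-SVP to PBE0-D3(BJ)/def2-SVP//B3LYP-D3(BJ)/def2-SVP raises the barrier, counted from the reactant at its lowest located minimum, by 7.4 kcal/mol. Further, in electronic energy in the gas phase, the change from B3LYP-D3(BJ)/def2-SVP to M06-2X/def2-TZVP//B3LYP-D3(BJ)/def2-SVP raises the barrier, counted from the reactant at its lowest located minimum, by 7.7 kcal/mol. Finally, in electronic energy in the gas phase, the change from B3LYP-D3(BJ)/def2-SVP to ωB97M-V/def2-TZVP//B3LYP-D3(BJ)/def2-SVP raises the barrier, counted from the reactant at its lowest located minimum, by 2.9 kcal/mol.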